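The question is which bonds change in `C[B:5](C)[C@H:7]1[CH:8]=[CH:1][CH:3]=[C:2]1c1ccncc1>>C[B:5](C)[C@@:2]1(c2ccncc2)[CH:7]=[CH:8][CH:1]=[CH:3]1` and what barrier the step has. In the reactant, C7 is the one saturated ring carbon: it bears a hydrogen and the boron atom B5, and B5 carries two methyl groups. B5 therefore has three carbon neighbours, the two methyl carbons and C7. On one side of C7 stands C2, which has no hydrogen and bears a pyridine ring, joined through the carbon opposite the pyridine nitrogen. On the other side of C7 stands C8, and C8, C1 and C3 each bear one hydrogen. As drawn, from left to right, this step is a [1,5]-sigmatropic shift of a boryl group around a cyclopentadiene ring. The ring of the reactant has five carbon atoms, running C7, C8, C1, C3, C2 and closing from C2 back to C7. Its two double bonds are C1-C8 and C2-C3, and the single bond C3-C1 links them. The boron atom passes from C7 to the neighbouring ring carbon C2: B5-C2 forms as a new bond and B5-C7 breaks. C2 and C7 stay bonded to each other, and the pyridine ring and the two methyl groups take no part in the bond changes. Four ring bonds change in the same step. C7-C8 rises to a double bond and C3-C1 rises to a double bond, while C2-C3 drops to a single bond and C1-C8 drops to a single bond. What is new in the product is a ring carbon with four single bonds: C2 now bears both the dimethylboryl group and the pyridine ring, and C7 keeps its hydrogen as a doubly bonded ring carbon. The geometries come from B3LYP-D3(BJ)/def2-SVP; the barriers, electronic energies in the gas phase, count from the reactant at its lowest located minimum. From B3LYP/def2-SVP to B3LYP-D3(BJ)/def2-SVP this step's barrier goes from 10.5 kcal/mol to 9.6 kcal/mol: by -0.9 kcal/mol. The 44 steps of its class computed alike show +0.1 kcal/mol in the median for that change, eight of ten between -0.9 kcal/mol and +0.8 kcal/mol: this step lies at the lower edge of that span. The class's median move, +0.1 kcal/mol, is small: what counts on a next step of this class computed alike is the allowance: the barrier at B3LYP/def2-SVP with the median added came within 1.0 kcal/mol of the barrier at B3LYP-D3(BJ)/def2-SVP in eight of ten or more of these steps. For this step too the sum came within the allowance: 10.6 kcal/mol, 1.0 kcal/mol from its barrier at B3LYP-D3(BJ)/def2-SVP; taken as it is, the barrier at B3LYP/def2-SVP misses that at B3LYP-D3(BJ)/def2-SVP by 0.9 kcal/mol; this step is one of the 44 steps counted.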